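`CO[C:6](=[S:1])[O:3][c:9]1ccc(-c2ccccc2)cc1`

C9-S1 has to form and C9-O3 has to break in `CO[C:6](=[S:1])[O:3][c:9]1ccc(-c2ccccc2)cc1>>CO[C:6]([S:1][c:9]1ccc(-c2ccccc2)cc1)=[O:3]`. As drawn, from left to right, this step is a 1,3 shift of an aryl group from oxygen to sulfur in O-aryl thiono compounds. The aryl carbon C9 changes partner, from O3 to S1, while C6 stays bonded to both of these atoms. In the same step O3-C6 rises to a double bond and C6-S1 drops to a single bond. The methoxy group stays on C6, and the phenyl ring stays para to C9 on the aryl group.

How high is the saddle point that separates these two structures? And does that height have one value, or does it depend on which energy is quoted and on where the count starts? Unless the sentence names something else, read every energy as electronic energy at ωB97M-V/def2-TZVP on geometries from B3LYP-D3(BJ)/def2-SVP in the gas phase and every barrier as measured from the reactant at its lowest located minimum. Here the step has a 45.5 kcal/mol barrier above the reactant at its lowest located minimum, in electronic energy at ωB97M-V/def2-TZVP//B3LYP-D3(BJ)/def2-SVP in the gas phase.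

What do the vibrations of the molecule add to that bare electronic figure? Zero-point energy is the term to take up next. With it, the step has a 43.8 kcal/mol barrier above the reactant at its lowest located minimum, in electronic energy with zero-point energy at ωB97M-V/def2-TZVP//B3LYP-D3(BJ)/def2-SVP in the gas phase.

What becomes of the figure once the thermal terms join in? The enthalpy of activation is the difference in enthalpy between the transition state and the reactant, with vibrational, rotational and translational heat content and the pressure-volume term included. The calculation places the step at a 43.7 kcal/mol barrier above the reactant at its lowest located minimum, in enthalpy at ωB97M-V/def2-TZVP//B3LYP-D3(BJ)/def2-SVP in the gas phase.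

Free energy comes next, and with it the question of how the vibrations are treated. In the harmonic treatment, the step has a 45.1 kcal/mol barrier above the reactant at its lowest located minimum, in free energy (harmonic, 1 atm) at ωB97M-V/def2-TZVP//B3LYP-D3(BJ)/def2-SVP in the gas phase. At B3LYP-D3(BJ)/def2-SVP in the gas phase, free energy (harmonic, 1 atm) in place of electronic energy moves the barrier, counted from the reactant at its lowest located minimum, by 0.4 kcal/mol: the two values count as about the same. What do the low modes do? Treated after Grimme, they give a 44.2 kcal/mol barrier above the reactant at its lowest located minimum, in free energy (low modes after Grimme, 1 atm) at ωB97M-V/def2-TZVP//B3LYP-D3(BJ)/def2-SVP in the gas phase.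

Does the standard state matter? On the molar scale, the harmonic treatment gives a 45.1 kcal/mol barrier above the reactant at its lowest located minimum, in free energy (harmonic, 1 M) at ωB97M-V/def2-TZVP//B3LYP-D3(BJ)/def2-SVP in the gas phase. The treatment after Grimme, on that same scale, gives a 44.2 kcal/mol barrier above the reactant at its lowest located minimum, in free energy (low modes after Grimme, 1 M) at ωB97M-V/def2-TZVP//B3LYP-D3(BJ)/def2-SVP in the gas phase.

From where is the barrier counted? Every figure so far starts from the reactant at its lowest located minimum. The path itself begins at a minimum of its own, at its reactant end. Counted from that point, the step has a 41.7 kcal/mol barrier above the minimum at the reactant end of the path, in electronic energy at ωB97M-V/def2-TZVP//B3LYP-D3(BJ)/def2-SVP in the gas phase.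

Where does the step lead? The calculation finds a reaction energy of -16.7 kcal/mol between the minima at the two ends of the path, in electronic energy at B3LYP-D3(BJ)/def2-SVP in the gas phase. The step shows a reaction energy of -18.6 kcal/mol between the minima at the two ends of the path, in electronic energy at ωB97M-V/def2-TZVP//B3LYP-D3(BJ)/def2-SVP in the gas phase.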